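At the reactant end of the path stands `CC(C)(C)[S@:2](=[O:4])[S:1][CH2:5]c1ccco1`. A tert-butyl group sits on S2, which carries O4 and is joined to S1. S1 is joined in turn to C5, a carbon that bears the furan ring and two hydrogens, one of them named H5. The step as drawn runs `CC(C)(C)[S@:2](=[O:4])[S:1][CH2:5]c1ccco1>>CC(C)(C)[S:2][OH:4].c1coc([CH:5]=[S:1])c1`. The step drawn here, read from left to right, is a syn elimination of a thiosulfinate over five centres, giving a thiocarbonyl compound and a sulfenic acid.

The two sides of the drawing show H5 moving from C5 to O4. H5-O4 forms. H5-C5 and S1-S2 break. C5-S1 rises to a double bond, and S2-O4 drops to a single bond. One molecule becomes two: S2 keeps O4 and the tert-butyl group in `CC(C)(C)[S:2][OH:4]`, and C5 and S1 stay bonded to each other and to the furan ring in `[S:1]=[CH:5]c1ccco1`. The tert-butyl group and the furan ring appear on the right just as on the left. At the transition state the reacting atoms form a ring of five atoms: O4, S2, S1, C5 and H5.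

Two conventions hold for all that comes. The level is B3LYP-D3(BJ)/def2-SVP in the gas phase, the energies are given in electronic energy and a barrier is counted from the minimum at the reactant end of the path, unless something else is named. Bond orders are Wiberg bond orders in the IAO basis. The bonds to watch are H5-O4, H5-C5 and S1-S2. 4% into the stretch of the path in which the bonds change, the electronic energy at B3LYP-D3(BJ)/def2-SVP in the gas phase stands at 3.6 kcal/mol above the minimum at the reactant end of the path; H5-O4 is 1.97 Å long (bond order 0.06), H5-C5 is 1.11 Å long (0.87), S1-S2 is 2.32 Å long (0.70).

Where does the transition state lie? The transition state comes at 47% of the stretch of the path in which the bonds change.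

How high is that saddle point? The climb comes to a barrier of 14.8 kcal/mol in electronic energy above the minimum at the reactant end of the path at B3LYP-D3(BJ)/def2-SVP in the gas phase. Beside it stands a barrier of 25.5 kcal/mol in electronic energy above the minimum at the reactant end of the path at ωB97M-V/def2-TZVP//B3LYP-D3(BJ)/def2-SVP in the gas phase.

How far have the three bonds changed there? The three forming and breaking bonds have made 51% of their change in bond order at the transition state, on average: by that measure (under 40% early, over 60% late) it is central; where it lies on the way, in per cent of the stretch, is another measure.

Do H5-C5 and H5-O4 change together, or one after the other? Along the path H5-C5 and H5-O4 change together. At the transition state, H5-C5 and H5-O4 are about equally far along.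

At which point of the stretch do these two and S1-S2 reach their midpoints? H5-O4 is half changed at 47% of the stretch of the path in which the bonds change, H5-C5 is half changed at 47% of that stretch, and S1-S2 is half changed at 49% of that stretch. The path runs in one stage.

Look again at H5, at its two neighbours C5 and O4, and at S1-S2. 50% into the stretch of the path in which the bonds change, the electronic energy at B3LYP-D3(BJ)/def2-SVP in the gas phase stands at 14.0 kcal/mol above the minimum at the reactant end of the path; H5-O4 is 1.15 Å long (bond order 0.54), H5-C5 is 1.46 Å long (0.33), S1-S2 is 2.56 Å long (0.39). The path goes on beyond the point at 50% of that stretch: the energy there is still 10.8 kcal/mol above the minimum at the product end of the path. The calculation gives a 3.2 kcal/mol reaction energy in electronic energy between the minima at the two ends of the path at B3LYP-D3(BJ)/def2-SVP in the gas phase. Oxidised sulfur needs a larger basis than def2-SVP. On the same geometries the more reliable ωB97M-V/def2-TZVP gives this step a reaction energy of +13.9 kcal/mol.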